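The nitrone `C/[N+:9]([O-:8])=[CH:4]/C#N` carries a cyano group on C4 and a methyl group on N9, and N9 also bears O8. The imine `C/[CH:3]=[N:1]/C` carries one methyl group on C3 and another on N1. The whole change is drawn as `C/[N+:9]([O-:8])=[CH:4]/C#N.C/[CH:3]=[N:1]/C>>C[N:9]1[O:8][N:1](C)[C@@H:3](C)[C@@H:4]1C#N`. The step drawn here, read from left to right, is a 1,3-dipolar cycloaddition of a nitrone to an imine. This way round is computed here as a rival to the other one; whether partners of these two kinds take it in an experiment is not said here.

Read from the drawing, two bonds form, C4-C3 and O8-N1, and the atoms N9, O8, N1, C3 and C4 close a five-membered ring. C4-N9 drops to a single bond, and C3-N1 drops to a single bond. The saddle point discussed here is the endo one, and its reacting atoms form a ring of five atoms.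

How high does that saddle point stand? And how far does the figure move with the kind of energy, with the level of theory on fixed geometries, and with the medium?

As the reference for this discussion, energies are given in electronic energy at ωB97M-V/def2-TZVP//B3LYP-D3(BJ)/def2-SVP in the gas phase, unless something else is named, and a barrier is counted from the separated molecules. The saddle point then has a 26.5 kcal/mol barrier in electronic energy above the separated molecules at ωB97M-V/def2-TZVP//B3LYP-D3(BJ)/def2-SVP in the gas phase.

Consider the kind of energy, beginning with vibrational zero-point motion. Once that motion is counted, the calculation arrives at a 28.0 kcal/mol barrier in electronic energy with zero-point energy above the separated molecules at ωB97M-V/def2-TZVP//B3LYP-D3(BJ)/def2-SVP in the gas phase. The enthalpy of activation is the enthalpy of the saddle point minus the enthalpy of the reactants. For this step the figure is a 27.2 kcal/mol barrier in enthalpy above the separated molecules at ωB97M-V/def2-TZVP//B3LYP-D3(BJ)/def2-SVP in the gas phase. The free energy, with all modes treated as harmonic, gives a 41.2 kcal/mol barrier in free energy (harmonic, 1 atm) above the separated molecules at ωB97M-V/def2-TZVP//B3LYP-D3(BJ)/def2-SVP in the gas phase. A different treatment of the low modes yields a 41.4 kcal/mol barrier in free energy (low modes after Grimme, 1 atm) above the separated molecules at ωB97M-V/def2-TZVP//B3LYP-D3(BJ)/def2-SVP in the gas phase. The standard state is the remaining choice. With harmonic modes, the new standard state yields a 39.3 kcal/mol barrier in free energy (harmonic, 1 M) above the separated molecules at ωB97M-V/def2-TZVP//B3LYP-D3(BJ)/def2-SVP in the gas phase. With the low modes treated separately, the same choice yields a 39.5 kcal/mol barrier in free energy (low modes after Grimme, 1 M) above the separated molecules at ωB97M-V/def2-TZVP//B3LYP-D3(BJ)/def2-SVP in the gas phase.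

Now the structures stay fixed and the method changes. Keeping the structures of the saddle point and of the minima on both sides as B3LYP-D3(BJ)/def2-SVP gave them, the barrier in electronic energy above the separated molecules in the gas phase is 22.2 kcal/mol at B3LYP-D3(BJ)/def2-SVP, 29.4 kcal/mol at B3LYP/6-31G(d), 20.2 kcal/mol at PBE0-D3(BJ)/def2-SVP and 26.5 kcal/mol at ωB97M-V/def2-TZVP. Seen from the level that supplied the geometries, going from B3LYP-D3(BJ)/def2-SVP to B3LYP/6-31G(d)//B3LYP-D3(BJ)/def2-SVP, in electronic energy in the gas phase, raises the barrier, counted from the separated molecules, by 7.2 kcal/mol. Going from B3LYP-D3(BJ)/def2-SVP to PBE0-D3(BJ)/def2-SVP//B3LYP-D3(BJ)/def2-SVP, in electronic energy in the gas phase, lowers the barrier, counted from the separated molecules, by 2.0 kcal/mol.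

The medium comes last, with two continuum models for each of two solvents. Going from the gas phase to a conductor-like polarizable continuum model of acetonitrile at B3LYP-D3(BJ)/def2-SVP, in electronic energy, raises the barrier, counted from the separated molecules, by 3.0 kcal/mol. Going from the gas phase to the SMD (solvation model based on density) continuum model of acetonitrile at B3LYP-D3(BJ)/def2-SVP, in electronic energy, raises the barrier, counted from the separated molecules, by 2.7 kcal/mol. Going from the gas phase to a conductor-like polarizable continuum model of toluene at B3LYP-D3(BJ)/def2-SVP, in electronic energy, raises the barrier, counted from the separated molecules, by 1.7 kcal/mol. Going from the gas phase to the SMD (solvation model based on density) continuum model of toluene at B3LYP-D3(BJ)/def2-SVP, in electronic energy, raises the barrier, counted from the separated molecules, by 2.2 kcal/mol.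

The step ends with a 7.4 kcal/mol reaction energy in electronic energy between the minima at the two ends of the path at ωB97M-V/def2-TZVP//B3LYP-D3(BJ)/def2-SVP in the gas phase. The same path shows a 16.6 kcal/mol reaction energy in electronic energy between the minima at the two ends of the path at B3LYP-D3(BJ)/def2-SVP in the gas phase.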